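`C=CC[N+:3](=[CH2:4])[O-:6].CNC(=O)[CH:1]=[CH2:9]`

Look at the drawings before you touch any energy. You have two reactions on the board, and both start from the same nitrone, `C=CC[N+:3](=[CH2:4])[O-:6]`, which reacts through its carbon C4 and its oxygen O6. The partner is an alkene with a bare methylene end, C9, and a second carbon, C1, that carries a group. What differs between the two cases? In the methylcarbamoyl member the alkene is `[CH2:9]=[CH:1]C(=O)NC`, and in the cyclopropyl member it is `[CH2:9]=[CH:1]C1CC1`. Where does the varied group sit? Directly on C1, an atom that gains a bond. Two new bonds form, C4-C9 and O6-C1. The drawn product, `C=CCN1CC[C@@H](C(=O)NC)O1`, carries a ring of five atoms.

What would you expect from the structures alone? The forecaster reasoned that the cyclopropyl group would be a mild donor and that the orbital match with the nitrone would be modest. The forecaster reasoned that the carbonyl of the methylcarbamoyl group would pull electron density from the alkene and lower its empty orbital. It expected the amide nitrogen to temper that pull. The forecaster concluded that the methylcarbamoyl member would have the lower barrier by a moderate amount.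

The level is ωB97M-V/def2-TZVP//B3LYP-D3(BJ)/def2-SVP in the gas phase and the energies are given in electronic energy, unless something else is named; a barrier is counted from the separated molecules. On the ordering of the two members, the blind forecast that the methylcarbamoyl member would have the lower barrier holds: the barrier in electronic energy above the separated molecules at ωB97M-V/def2-TZVP//B3LYP-D3(BJ)/def2-SVP in the gas phase for the cyclopropyl member, 11.5 kcal/mol, is higher than that for the methylcarbamoyl member, 6.3 kcal/mol. For the gap itself, the barrier in electronic energy above the separated molecules at ωB97M-V/def2-TZVP//B3LYP-D3(BJ)/def2-SVP in the gas phase of the methylcarbamoyl member lies 5.2 kcal/mol below that of the cyclopropyl member. The blind forecast of 3.0 kcal/mol for the gap by which the methylcarbamoyl member would lie below the other, both barriers taken in electronic energy above the separated molecules at ωB97M-V/def2-TZVP//B3LYP-D3(BJ)/def2-SVP in the gas phase, came out 2.2 kcal/mol too small.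

Now open up the two transition states. Charges are IAO charges and bond orders are Wiberg bond orders in the IAO basis, at B3LYP-D3(BJ)/def2-SVP. How far has each one come? The transition state is early in both members.

The varied group stands on C1. The bond to ask about now is O6-C1. The two members are about the same in the O6-C1 distance and the charge on C4, all at the transition state. Then take the bond at the bare methylene end, where C4-C9 at the transition state of the cyclopropyl member, 2.14 Å, is longer than that bond at the transition state of the methylcarbamoyl member, 2.06 Å.

What about the charges, atom by atom? On C1 itself, the charge on C1 at the transition state of the cyclopropyl member, -0.07 e, is more positive than that at the transition state of the methylcarbamoyl member, -0.16 e. At C9, the charge on C9 at the transition state of the methylcarbamoyl member, -0.28 e, is more positive than that at the transition state of the cyclopropyl member, -0.32 e. On the nitrone side, the charge on O6 at the transition state of the methylcarbamoyl member, -0.44 e, is more positive than that at the transition state of the cyclopropyl member, -0.47 e.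

Take one more look at the barriers: the barrier in electronic energy above the separated molecules at B3LYP-D3(BJ)/def2-SVP in the gas phase for the methylcarbamoyl member, 0.7 kcal/mol, is lower than that for the cyclopropyl member, 6.4 kcal/mol. And where does the step end? The reaction energy in electronic energy between the separate, relaxed molecules of the two sides at ωB97M-V/def2-TZVP//B3LYP-D3(BJ)/def2-SVP in the gas phase for the cyclopropyl member, -36.3 kcal/mol, is higher than that for the methylcarbamoyl member, -39.0 kcal/mol.

Does the distance at the transition state go along with the barrier in this pair?

In this pair the lower barrier in electronic energy above the separated molecules at ωB97M-V/def2-TZVP//B3LYP-D3(BJ)/def2-SVP in the gas phase goes with the shorter C4-C9 distance at the transition state.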